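`[BH3-:6][NH3+:4].C[C@H](c1ccc(Br)cc1)[CH:2]=[O:5]>>[BH2:6][NH2:4].C[C@H](c1ccc(Br)cc1)[CH2:2][OH:5]`

`[BH3-:6][NH3+:4].C[C@H](Cl)[CH:2]=[O:5]>>[BH2:6][NH2:4].C[C@H](Cl)[CH2:2][OH:5]`

The two reactions shown share their class: either one, taken from left to right as drawn, is a transfer of two hydrogens from an amine borane to a carbonyl group.

Same in both: the left-hand side pairs the amine borane, with H6 on B6 and H4 on N4 and formal charges on those two heavy atoms, with an aldehyde whose carbonyl group is C2 and O5. The right-hand side has B6 and N4 in a neutral molecule, beside a primary alcohol. New on the right: H4-O5 and H6-C2, two bonds, and C2 is now a methylene carbon carrying the hydroxyl group. Gone from the left: H4-N4 and B6-H6, also two bonds. C2-O5 drops to a single bond.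

The one changed group stands on the carbon bonded to C2, the carbon that also carries the methyl group. In the 4-bromophenyl member, that group is a six-membered aromatic ring joined through one ring carbon, with bromine on the ring carbon opposite. In the chloro member, it is a single chlorine atom. Neither group stands on an atom whose bonds change. On the left-hand side, each sits next to the carbonyl carbon C2; on the right-hand side, each sits next to the alcohol carbon C2, and O5 is one atom further along.

At neither level is a structure relaxed again: reactants and products stand as optimised at B3LYP-D3(BJ)/def2-SVP; what is compared throughout is the electronic reaction energy in the gas phase; reaction energies are ranked with their signs, the more negative being the lower, and not ranked at 1.0 kcal/mol or less apart; both reaction energies are defined alike: the difference between the separate, relaxed molecules of the two sides, with the left-hand side subtracted.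

For the reaction energy at B3LYP-D3(BJ)/def2-SVP the calculation returns -22.6 kcal/mol for the 4-bromophenyl member and -25.9 kcal/mol for the chloro member: the chloro member is lower in reaction energy by 3.3 kcal/mol.

The 4-bromophenyl member's reaction energy at ωB97M-V/def2-TZVP amounts to -24.3 kcal/mol, the chloro member's to -27.3 kcal/mol: a difference of 3.0 kcal/mol, and the chloro member lies lower.

Run the chloro member's reaction forwards and the 4-bromophenyl member's backwards, on paper: the energy of that exchange is the chloro member's reaction energy less the 4-bromophenyl member's.

As the level changes, the 4-bromophenyl member's reaction energy shifts by -1.7 kcal/mol, the chloro member's by -1.4 kcal/mol; the difference reads -3.3 kcal/mol at B3LYP-D3(BJ)/def2-SVP and -3.0 kcal/mol at ωB97M-V/def2-TZVP and so changes by 0.3 kcal/mol.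

In this class, where 271 pairs of 249 reactions are counted, signs aside, the median is 1.7 kcal/mol for a reaction energy's shift and 0.5 kcal/mol for a difference's change, and 1.3 kcal/mol bounds the change in eight pairs out of ten; ranking is possible at B3LYP-D3(BJ)/def2-SVP for 198 pairs: at ωB97M-V/def2-TZVP the ranking comes out the same in 183, opposite in none, too close to call in 15; that count includes this pair.

Looking ahead to the next pair of this class, no correction is applied: the difference at B3LYP-D3(BJ)/def2-SVP is taken over at ωB97M-V/def2-TZVP, and eight times out of ten that misses by 1.3 kcal/mol or less; in 183 of the 198 ranked pairs the lower member stays the same; for a single reaction energy the median shift is 1.7 kcal/mol, two times the difference's 0.5 kcal/mol or more; whether either level is right in itself, these counts do not say.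

This pair: a change of 0.3 kcal/mol in the difference, within the 1.3 kcal/mol that covers eight pairs in ten; at B3LYP-D3(BJ)/def2-SVP as at ωB97M-V/def2-TZVP, the lower reaction energy belongs to the chloro member.

How often such an estimate holds was counted on some computed cases of the class; for further cases it may hold less often.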